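How far along its path does the saddle point lie in this step, `O=[C:5]1[CH2:8][CH:7]=[CH:2][C@@H:1](c2ccncc2)[O:4]1>>O=[C:5]=[O:4].c1cc(/[CH:1]=[CH:2]\[CH:7]=[CH2:8])ccn1`, and where does that stand among steps of its kind?

Start with the bonds that have to be broken and made. C8-C5 breaks, and C1-O4 breaks. No link appears between atoms that were apart in the reactant. What is made instead is bond order on links that already exist: C8-C7 rises to a double bond, C2-C1 rises to a double bond, and O4-C5 rises to a double bond. C7-C2 drops to a single bond. Those six changes touch all six labelled atoms.

The step drawn here, read from left to right, is a retro-hetero-Diels-Alder loss of carbon dioxide from a 3,6-dihydro-2-pyranone to a diene.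

Now take the molecules one at a time. The reactant, `O=[C:5]1[CH2:8][CH:7]=[CH:2][C@@H:1](c2ccncc2)[O:4]1`, is a six-membered cyclic ester. Read round its ring from the ring oxygen: O4 is bonded to the carbonyl carbon C5, C5 to the methylene carbon C8, C8 to the alkene carbon C7, C7 through the ring double bond to C2, C2 to C1, and C1 back to O4. C5 carries the carbonyl oxygen, which has no label and stays double-bonded to C5 on both sides of the arrow. C8 bears two hydrogens, and C7 and C2 bear one hydrogen each. C1 is the one substituted ring carbon. It is a stereocentre, bonded to O4, to C2, to one hydrogen and to a pyridine ring, which is attached through its carbon opposite the pyridine nitrogen. The pyridine ring therefore sits directly on a reacting atom, and none of its own atoms carries a label.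

On the right of the arrow stand two molecules. The smaller, `O=[C:5]=[O:4]`, is carbon dioxide, with C5 between O4 and the oxygen that was the carbonyl oxygen. The other is the diene `[CH2:8]=[CH:7]/[CH:2]=[CH:1]\c1ccncc1`, a chain of four carbons running C1, C2, C7, C8. Its double bonds are C2-C1 and C8-C7, C8 is a methylene end, and C1 still carries the pyridine ring and one hydrogen. C1 has lost O4 and is a stereocentre no longer.

A bond's progress is the share made of its change in Wiberg bond order from end to end of the path; the energies, electronic, in the gas phase, at B3LYP-D3(BJ)/def2-SVP, count from the minimum at the reactant end of the path. 38.9 kcal/mol up to the saddle point, -1.8 kcal/mol from end to end of the path. The saddle point in numbers: C8-C5 1.78 Å (bond order 0.60) and C1-O4 2.22 Å (bond order 0.24). The 409 steps of its class, computed alike, have a median of 53% for how far the two breaking bonds have come at the saddle point, and eight of ten lie between 50% and 56%; here it is 56% on the mean: this step lies at the upper edge of that span, within a point of its end. These steps split at their median reaction energy, -0.4 kcal/mol: the half with the lower reaction energies has its saddle points at a median of 53%, the other half at 54%: within a point of each other: in this class the two halves do not part; this step is of the half with the lower reaction energies. The 87 classes computed alike, cut in three by their median reaction energies: in the most downhill third (-107.9 kcal/mol to -31.5 kcal/mol) the classes' saddle points lie at a median of 27%, in the middle third at 39%, in the third at the uphill end (-9.5 kcal/mol to +39.7 kcal/mol) at 51%; this step's class, at -0.4 kcal/mol, is of the last third; for related steps textbooks know this direction, the more downhill the earlier the saddle point, as the Hammond postulate. Of every 100 steps of this step's class 0 have the bond in C8-C5's place further along at the saddle point, 100 the one in C1-O4's place, and in 0 the two are level or no call can be made; in this step C1-O4 is the further along. Eight of ten or more of the steps of this step's class keep within 3 points of its median; allow for as much on a next step of the class. On the same geometries the more reliable ωB97M-V/def2-TZVP gives this step a barrier of 46.7 kcal/mol.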